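`C[C:5]#[N+:7][CH2-:8].C[C:1](C)=[CH:6]C(F)(F)F`

When only the group on C6 changes, which distance at the transition state moves along with the height of the barrier?

Take the trifluoromethyl member: `C[C:5]#[N+:7][CH2-:8].C[C:1](C)=[CH:6]C(F)(F)F>>C[C:5]1=[N:7][CH2:8][C@H:6](C(F)(F)F)[C:1]1(C)C`. The partner `[CH2-:8][N+:7]#[C:5]C` has its methylene end C8 bonded to N7, and N7 is triple-bonded to C5, which bears a methyl group. C8 carries the negative formal charge and N7 the positive one. In `C[C:1](C)=[CH:6]C(F)(F)F`, C1 bears two methyl groups and is double-bonded to C6, which bears one hydrogen and the group that varies. Two bonds form in all five members, C5-C1 and C8-C6, and C1-C6 drops to a single bond while C5-N7 drops to a double bond. The product `CC1=NC[C@H](C(F)(F)F)C1(C)C` has a ring of five atoms.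

What differs from member to member? Only the group on C6, the alkene carbon that takes up the bond to C8. Beside the trifluoromethyl member stand the 1,3-dioxolan-2-yl member `C[C:1](C)=[CH:6]C1OCCO1`, the ethoxycarbonyl member `CCOC(=O)[CH:6]=[C:1](C)C`, the difluoromethyl member `C[C:1](C)=[CH:6]C(F)F` and the cyclopropyl member `C[C:1](C)=[CH:6]C1CC1`. In every one, a carbon of the group is bonded directly to C6. That carbon bears three fluorines in the trifluoromethyl member and two in the difluoromethyl member. It bears two ring oxygens in the 1,3-dioxolan-2-yl member, and a double-bonded oxygen and an ethoxy oxygen in the ethoxycarbonyl member. In the cyclopropyl member it belongs to a ring of three carbons.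

How high is the barrier in each? Unless something else is named, an energy here is an electronic energy at ωB97M-V/def2-TZVP on geometries from B3LYP-D3(BJ)/def2-SVP in the gas phase and a barrier is counted from the separated molecules. In rising order of the barrier in electronic energy above the separated molecules at ωB97M-V/def2-TZVP//B3LYP-D3(BJ)/def2-SVP in the gas phase: the ethoxycarbonyl member, 3.0 kcal/mol, and the trifluoromethyl member, 4.0 kcal/mol, about the same; the difluoromethyl member, 5.8 kcal/mol, and the 1,3-dioxolan-2-yl member, 6.6 kcal/mol, about the same; the cyclopropyl member, 10.1 kcal/mol. The series covers a range of 7.1 kcal/mol between the lowest and the highest value of the barrier in electronic energy above the separated molecules at ωB97M-V/def2-TZVP//B3LYP-D3(BJ)/def2-SVP in the gas phase in the series.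

How far have the two new bonds come at the transition state? The bond orders are of Wiberg's kind, in the IAO basis, at B3LYP-D3(BJ)/def2-SVP. On that scale, the transition state is early in all five members. C5-C1 and C8-C6 are about equally far along at the transition state of the 1,3-dioxolan-2-yl member, and C5-C1 and C8-C6 are about equally far along at the transition state of the difluoromethyl member. In the same way, at the transition state of the cyclopropyl member, C5-C1 and C8-C6 are about equally far along. Elsewhere, C5-C1 stands at 25% of its change in bond order at the transition state of the trifluoromethyl member, and C8-C6 stands at 20% of its change in bond order. C5-C1 stands at 28% of its change in bond order at the transition state of the ethoxycarbonyl member, and C8-C6 stands at 16% of its change in bond order.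

Now the lengths. Does the barrier go with the distance C5-C1 at the transition state?

In rising order of the length of C5-C1 at the transition state: the ethoxycarbonyl member, 2.30 Å; the trifluoromethyl member, 2.36 Å; the cyclopropyl member, 2.40 Å, and the difluoromethyl member, 2.40 Å, and the 1,3-dioxolan-2-yl member, 2.42 Å, about the same.

Among the five members, in every pair that differs in both, the lower barrier in electronic energy above the separated molecules at ωB97M-V/def2-TZVP//B3LYP-D3(BJ)/def2-SVP in the gas phase goes with the shorter C5-C1 distance at the transition state; in two further pairs the barrier differs though that distance does not.

The other new bond is C8-C6. The optimised structures have C8-C6 at 2.61 Å at the transition state of the trifluoromethyl member, C8-C6 at 2.52 Å at the transition state of the 1,3-dioxolan-2-yl member and C8-C6 at 2.68 Å at the transition state of the ethoxycarbonyl member. The remaining two members have C8-C6 at 2.55 Å at the transition state of the difluoromethyl member and C8-C6 at 2.51 Å at the transition state of the cyclopropyl member.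

Among the five members, in every pair that differs in both, the lower barrier in electronic energy above the separated molecules at ωB97M-V/def2-TZVP//B3LYP-D3(BJ)/def2-SVP in the gas phase goes with the longer C8-C6 distance at the transition state; in one further pair the barrier differs though that distance does not.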